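Question: for the step `O=[N+]([O-])c1cccc([C:11](=[CH:10]/[CH:1]=[CH2:9])/[CH:8]=[CH:7]\[CH3:2])c1>>O=[N+]([O-])c1cccc([C:11](/[CH:10]=[CH:1]\[CH3:9])=[CH:8]/[CH:7]=[CH2:2])c1`, which bonds change between which named atoms, and what is its barrier?

As drawn, the migrating hydrogen H2 sits on C2, the methyl carbon at one end of an open chain of seven carbons, and the carbon that receives it is C9, the methylene carbon at the other end. Next to C2 stands C7, and next to C9 stands C1; each of these two bears one hydrogen. As drawn, from left to right, this step is a [1,7]-sigmatropic hydrogen shift.

Read along the chain, the carbons run C2, C7, C8, C11, C10, C1, C9. C8 and C10 bear one hydrogen each, and C11, the middle carbon, carries the one substituent of the chain: a phenyl ring with a nitro group meta to the chain. The reactant is a conjugated triene, with double bonds at C7-C8, C10-C11 and C1-C9 and single bonds at C8-C11 and C1-C10. C2 and C11 stand cis across C7-C8, and C1 and C8 stand cis across C10-C11.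

In the same step, H2-C2 breaks and H2-C9 forms. C2-C7, C8-C11 and C1-C10 each rise to a double bond, while C7-C8, C10-C11 and C1-C9 each drop to a single bond. New in the product are the methyl group at C9, which now bears the former H2, and the methylene end at C2. Read without its labels, the product is the same molecule as the reactant.

Geometries from B3LYP-D3(BJ)/def2-SVP; on them electronic energies in the gas phase, barriers from the reactant at its lowest located minimum. From B3LYP-D3(BJ)/def2-SVP to B3LYP-D3(BJ)/def2-TZVP this step's barrier goes from 21.0 kcal/mol to 22.8 kcal/mol: by +1.8 kcal/mol. Eight of ten of the 151 steps of its class computed alike show a move between +1.8 kcal/mol and +2.7 kcal/mol, with a median of +2.1 kcal/mol: this step lies at the lower edge of that span. For a next step of this class computed alike: add the class's median to the barrier at B3LYP-D3(BJ)/def2-SVP and allow for 0.6 kcal/mol: so near the sum came to the barrier at B3LYP-D3(BJ)/def2-TZVP in eight of ten or more of these steps. This step's own sum, 23.1 kcal/mol, misses its barrier at B3LYP-D3(BJ)/def2-TZVP by 0.3 kcal/mol: within the allowance.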